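What sits at the reacting atoms? In `CC(=O)[C:5](C(C)=O)=[S+:6][O-:1]` two acetyl groups stand on C5, and C5 is double-bonded to S6, which carries O1; S6 bears the formal positive charge and O1 the formal negative one. In `C[C:7]#[C:3]Br` a methyl group stands on C7 and a bromine atom on C3, and these two carbons share a triple bond. The step as drawn is `CC(=O)[C:5](C(C)=O)=[S+:6][O-:1].C[C:7]#[C:3]Br>>CC(=O)[C:5]1(C(C)=O)[S:6][O:1][C:7](C)=[C:3]1Br`. The step drawn here, read from left to right, is a 1,3-dipolar cycloaddition of a sulfine (a thiocarbonyl oxide) to an alkyne.

Two bonds form, C5-C3 and O1-C7. C5-S6 drops to a single bond. C3-C7 is drawn double in the product, with the bromine atom on C3 and the methyl group on C7. C5, S6, O1, C7 and C3 make up a ring of five atoms in the product, with both acetyl groups on C5. At the saddle point, the reacting atoms form a ring of five atoms.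

Where do the structures behind the energies come from? The saddle point and the minima on both sides were optimised at B3LYP-D3(BJ)/def2-SVP in gas phase, and every other level here is a single point on those geometries. What exactly does an energy here stand for? Unless something else is named, an energy here is an electronic energy at B3LYP-D3(BJ)/def2-SVP in the gas phase and a barrier is counted from the separated molecules. How high is the saddle point at the geometry's own level? The calculation arrives at a barrier of 11.5 kcal/mol at B3LYP-D3(BJ)/def2-SVP in the gas phase, in electronic energy, above the separated molecules. And what does the whole step amount to? Its balance is a -65.6 kcal/mol reaction energy at B3LYP-D3(BJ)/def2-SVP in the gas phase, in electronic energy, between the separate, relaxed molecules of the two sides.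

A barrier belongs to a level, though. What do these two numbers become at B3LYP/def2-SVP? This single point brings a barrier of 22.4 kcal/mol at B3LYP/def2-SVP//B3LYP-D3(BJ)/def2-SVP in the gas phase, in electronic energy, above the separated molecules. In electronic energy in the gas phase, the change from B3LYP-D3(BJ)/def2-SVP to B3LYP/def2-SVP//B3LYP-D3(BJ)/def2-SVP raises the barrier, counted from the separated molecules, by 10.9 kcal/mol. The step's balance comes out as a -54.4 kcal/mol reaction energy at B3LYP/def2-SVP//B3LYP-D3(BJ)/def2-SVP in the gas phase, in electronic energy, between the separate, relaxed molecules of the two sides.

The basis set is the next thing to question: what stands at B3LYP-D3(BJ)/def2-TZVP? For the saddle point the calculation has a barrier of 18.9 kcal/mol at B3LYP-D3(BJ)/def2-TZVP//B3LYP-D3(BJ)/def2-SVP in the gas phase, in electronic energy, above the separated molecules. In electronic energy in the gas phase, the change from B3LYP-D3(BJ)/def2-SVP to B3LYP-D3(BJ)/def2-TZVP//B3LYP-D3(BJ)/def2-SVP raises the barrier, counted from the separated molecules, by 7.4 kcal/mol. For the whole step there stands a -49.0 kcal/mol reaction energy at B3LYP-D3(BJ)/def2-TZVP//B3LYP-D3(BJ)/def2-SVP in the gas phase, in electronic energy, between the separate, relaxed molecules of the two sides.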